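`N[C:8]1([N:9]=[C:5]=O)C(=O)C[NH:1]1`

In the reactant, C8 carries an amino group and an isocyanate group, the latter attached through N9, and C8 stands in a four-membered ring between the ring nitrogen N1 and the ketone carbon: `N[C:8]1([N:9]=[C:5]=O)C(=O)C[NH:1]1>>N[C:8]1=[N:9][C:5](=O)[NH:1]CC1=O`. The bonds that change in this step: a carbon-nitrogen bond forms, a carbon-nitrogen bond breaks, a carbon-nitrogen single bond becomes a double bond and a carbon-nitrogen double bond becomes a single bond; the members of its class, steps that start from one molecule, drawn from a public data set and recomputed here, share this pattern. The class takes in which changing bonds share an atom and leaves out all else in a structure; in size the members go up to 10 non-hydrogen atoms. The reactant is a four-membered cyclic ketone with one nitrogen in its ring. N1 bears one hydrogen and a methylene group, and that methylene group links it to the ketone carbon. C5, the isocyanate carbon, is doubly bonded to N9 and to its oxygen. N1 and C5 are linked through C8 and N9. In the step, the N1-C5 bond forms and the N1-C8 bond breaks, while C5-N9 drops to a single bond and C8-N9 rises to a double bond. At the saddle point, N1, C5, N9 and C8 form a ring of four atoms. The product has a six-membered ring made up of N1, C5, N9, C8, the ketone carbon and the methylene carbon. In it, C5 is a carbonyl carbon bonded to N1 and N9, and C8 bears the amino group and the new double bond to N9. Counted from the minimum at the reactant end of the path: electronic energies, gas phase, geometries from B3LYP-D3(BJ)/def2-SVP throughout. Between B3LYP/def2-SVP and B3LYP-D3(BJ)/def2-SVP this step's barrier moves by -0.9 kcal/mol: from 21.6 kcal/mol to 20.7 kcal/mol. That move has a median of -0.7 kcal/mol in its class (116 steps computed alike) and runs from -2.3 kcal/mol to 0.0 kcal/mol in eight of ten: this step lies inside that span. The class's median move, -0.7 kcal/mol, is smaller than the allowance, so it is the allowance that counts; what carries over to a next step computed alike is the barrier at B3LYP/def2-SVP plus the class's median, with an allowance of 1.6 kcal/mol, as an estimate of the barrier at B3LYP-D3(BJ)/def2-SVP: in the class itself that held for eight of ten or more of the steps. This step's own two misses: 0.9 kcal/mol with nothing added, 0.2 kcal/mol with the median added (20.9 kcal/mol against 20.7 kcal/mol); the second is within the allowance. This step belongs to the 116 steps counted.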